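`[H]/N=[C:5]1/C[C:6]1(C)[OH:7].O=[C:1]=[O:9]`

Six atoms make up the ring in which everything happens at the saddle point: C1, C5, C6, O7, H7 and O9. Before trusting any barrier, a sceptic asks what these atoms have to do. The hydroxy imine `[H]/N=[C:5]1/C[C:6]1(C)[OH:7]` carries a ring of three carbons as drawn, with the imine carbon C5 joined to C6, and C6 bears a methyl group and the hydroxyl group. The other molecule is `O=[C:1]=[O:9]`. In the product `[H]/N=[C:5](/C[C:6](C)=[O:7])[C:1](=O)[OH:9]` the small ring is gone. Two bonds form and two break. C1-C5 is the new bond between carbon atoms, and O9-H7 forms to give the acid group. C5-C6 breaks, which opens the ring, and O7-H7 breaks as the hydrogen leaves the hydroxyl oxygen. C6-O7 rises to a double bond, giving the ketone, while C1-O9 drops to a single bond.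

How high is the saddle point for all this, and how much does the answer depend on the level that is asked? A number means nothing until its convention is fixed: what follows is electronic energy at B3LYP-D3(BJ)/def2-SVP in the gas phase wherever nothing else is named, with each barrier counted from the separated molecules. The saddle point and the minima on both sides were optimised at this level, and every other level below is a single point on those structures. On its own geometries, the calculation finds a 28.7 kcal/mol barrier in electronic energy above the separated molecules at B3LYP-D3(BJ)/def2-SVP in the gas phase.

What part of that number belongs to the dispersion term? With the term taken away, the result is a 33.9 kcal/mol barrier in electronic energy above the separated molecules at B3LYP/def2-SVP//B3LYP-D3(BJ)/def2-SVP in the gas phase. Put as a shift, at B3LYP-D3(BJ)/def2-SVP, in electronic energy, the D3(BJ) dispersion term lowers the barrier, counted from the separated molecules, by 5.2 kcal/mol.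

What does the next level in line make of the same step? It returns a 39.4 kcal/mol barrier in electronic energy above the separated molecules at M06-2X/def2-TZVP//B3LYP-D3(BJ)/def2-SVP in the gas phase. Against the geometry's own level, going from B3LYP-D3(BJ)/def2-SVP to M06-2X/def2-TZVP//B3LYP-D3(BJ)/def2-SVP, in electronic energy in the gas phase, raises the barrier, counted from the separated molecules, by 10.7 kcal/mol.

One level remains to be asked. Its answer is a 38.7 kcal/mol barrier in electronic energy above the separated molecules at ωB97M-V/def2-TZVP//B3LYP-D3(BJ)/def2-SVP in the gas phase. For the shift here, going from B3LYP-D3(BJ)/def2-SVP to ωB97M-V/def2-TZVP//B3LYP-D3(BJ)/def2-SVP, in electronic energy in the gas phase, raises the barrier, counted from the separated molecules, by 10.0 kcal/mol.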